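The drawn reaction is `[n:1]1[c:5]([n:10][n:9][c:4]([n:6]1)C)-c1ccc(cc1)C(N[C@H](CCC(=O)NCS(O)(=O)=O)C(=O)O)=O.[CH:8]1=[CH:2]CC1>>[N:9]1=[N:10][C@@:5]2(c3ccc(C(=O)N[C@@H](C(=O)O)CCC(NCS(=O)(O)=O)=O)cc3)[C@H:8]3[C@@H:2]([C@@:4]1([N:6]=[N:1]2)C)CC3`. The reaction is a cycloaddition of an alkene to a tetrazine, as far as the bicycle that still holds nitrogen. Read off the drawing, the six-membered ring C4, N6, N1, C5, N10, N9 carries a methyl group on C4 and an aryl group on C5. C2 and C8 are the double-bonded carbons of the cyclobutene. In the product C5-C8 and C4-C2 are new bonds, C8-C2 has dropped to a single bond, and N6-N1 and N10-N9 are double bonds.

What can be said from this alone? The forecaster was given the drawings, the changing bonds, the method and the questions, but no number. How high should the barrier be? The forecaster reasoned that the tetrazine would have a low-lying acceptor orbital. It expected the cyclobutene double bond to be easy to pyramidalise. The forecaster judged the methyl and aryl groups to be no strong activators, and that should make this tetrazine less reactive than one with two strongly withdrawing substituents. The forecaster assumed that the cyclobutene would be only moderately activated. In the gas phase, dispersion attraction should help the electronic barrier, and no entropy penalty would be counted.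

How long should the forming bonds be at the saddle point? The forecaster reasoned that the unsymmetrical tetrazine would give two unequal bonds. It reasoned that the methyl-bearing C4 would be less hindered. It argued that negative charge would develop toward C5, where the aryl group and its para amide could stabilise it. The forecaster concluded that C4-C2 would be the shorter bond and C5-C8 the longer one.

Those claims need numbers. Counting starts at the separated molecules, in gas-phase electronic energy. Behind energies and coordinates stands a neural network potential, OrbMol v2. The potential stands in for ωB97M-V with def2-TZVPD. Geometries and energies both include a correction from a small network taught on related steps at the potential's target DFT level.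

How do the two sides compare in energy? The calculation gives a -29.7 kcal/mol reaction energy, between the separated, relaxed molecules of the two sides. And the height itself? The saddle point presents an 8.6 kcal/mol barrier. The blind guess of 13.0 kcal/mol for the barrier turned out 4.4 kcal/mol too high. One initial conformer lies behind the barrier.

Next come the bonds. Wiberg bond orders and charges come from GFN2-xTB. What has to be known here is the state of each changing bond in that one structure. The new bonds appear as C5-C8 with a bond order of 0.28 in the transition structure and C4-C2 with a bond order of 0.31. Around C5, the ring of the substrate has N1-C5 with a bond order of 1.24 and C5-N10 with a bond order of 1.22. Around C4, the figures are C4-N6 with a bond order of 1.23 and C4-N9 with a bond order of 1.23. The nitrogen pairs show N6-N1 with a bond order of 1.54 and N10-N9 with a bond order of 1.55. The cyclobutene contributes C8-C2 with a bond order of 1.52.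

Now the lengths, and for scale the product comes first. Its structure has C5-C8 of length 1.55 Å at the path's end and C4-C2 measuring 1.54 Å at the path's end. What, then, of the bond at the aryl-bearing carbon? The optimised saddle point shows a C5-C8 separation of 2.16 Å. The guess of 2.28 Å for C5-C8 proved 0.12 Å too long. At the methyl-bearing carbon, the computed structure has a C4-C2 length of 2.13 Å at the saddle point. The guess of 2.20 Å for C4-C2 was 0.07 Å too long.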